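`OC[C@@H:4]1C[N:3]1[CH3:7]`

A methyl group, with C7 as its carbon, sits on the ring nitrogen N3 of `[CH3:7][N:3]1C[C@H:4]1CO`; a hydroxymethyl group and the hydrogen H4 sit on the neighbouring ring carbon C4. The step as drawn is `OC[C@@H:4]1C[N:3]1[CH3:7]>>OC[C:4]1=[N+:3]([CH2-:7])C1.[H][H]`. Sorted by what happens to the bonds, this step stands with steps that start from one molecule, from two public data sets, recomputed alike, in which likewise a hydrogen-hydrogen bond forms, two carbon-hydrogen bonds break and a carbon-nitrogen single bond becomes a double bond. The class takes in which changing bonds share an atom and leaves out all else in a structure; in size the members go up to 7 non-hydrogen atoms.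

What is the starting molecule? It is an aziridine, a saturated ring of three atoms: one nitrogen and two carbons, the remaining ring member being a methylene group. Its nitrogen has two ring bonds and the bond to the methyl group. The ring carbon with the hydroxymethyl group is a stereocentre as drawn.

Which bonds change, and between which atoms? C7-H7 breaks on the methyl group, and C4-H4 breaks on the ring carbon. H7-H4 forms, and the two hydrogens leave as one molecule, `[H][H]`. The two carbons that give them up, C7 and C4, are both bonded to N3.

What is new in the product? In `[CH2-:7][N+:3]1=[C:4](CO)C1` the ring holds a double bond between C4 and N3, and N3 bears a formal positive charge. C4 bears no hydrogen and is no stereocentre. C7 is a methylene end with a formal negative charge, and the molecule as a whole is neutral.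

The geometries come from B3LYP-D3(BJ)/def2-SVP; the barriers, electronic energies in the gas phase, count from the minimum at the reactant end of the path. This step's barrier reads 84.4 kcal/mol at B3LYP-D3(BJ)/def2-SVP and 92.3 kcal/mol at ωB97M-V/def2-TZVP, a move by +7.9 kcal/mol. In its class, 49 steps computed alike, the same change comes to +8.4 kcal/mol in the median and to between +6.3 kcal/mol and +10.4 kcal/mol in eight of ten: this step lies inside that span. What carries over to a next step computed alike is the barrier at B3LYP-D3(BJ)/def2-SVP plus the class's median, with an allowance of 2.1 kcal/mol, as an estimate of the barrier at ωB97M-V/def2-TZVP: eight of ten or more of the counted steps lay inside. Two distances for this step: 7.9 kcal/mol between its barriers at B3LYP-D3(BJ)/def2-SVP and at ωB97M-V/def2-TZVP as they stand, 0.5 kcal/mol once the median is added (92.8 kcal/mol): the latter is within the allowance. This step is one of the 49 steps counted.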